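`[H]/N=[C:1](N)\[CH:2]=[C:7](\N)[CH:6]=O`

What happens to the bonds at C1, C2, C6 and C7 when this molecule splits in two?

The bond to be made is C1-C6, and the bonds to be broken are C1-C2 and C7-C6, in this reaction: `[H]/N=[C:1](N)\[CH:2]=[C:7](\N)[CH:6]=O>>[H]/N=[C:1](/N)[CH:6]=O.N[C:7]#[CH:2]`. A carbon-carbon bond forms, two carbon-carbon bonds break and a carbon-carbon double bond becomes a triple bond: this step and the other members of its class, steps that start from one molecule, taken from a public data set and computed anew, share this pattern of bonds. Membership goes by the changing bonds and by which of them share an atom, not by what else the molecule bears; the largest member has 10 non-hydrogen atoms.

The reactant is one open chain whose four carbons run C1, C2, C7, C6. C1 carries an amino group and a double bond to an imine nitrogen, which bears one hydrogen. A single bond joins C1 to C2, and C2, with its one hydrogen, has a double bond to C7. C7 carries a further amino group and a single bond to C6. C6 is the carbon of a formyl group, with its hydrogen and its double bond to oxygen. At the saddle point, C1, C2, C7 and C6 form a ring of four atoms. The new C1-C6 bond gives one product, in which C1 bears the imine nitrogen, the amino group and the formyl group. In the other product, an alkyne, C7-C2 rises to a triple bond, with the amino group on C7 and one hydrogen on C2.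

The two barriers told here count from the minimum at the reactant end of the path; in this class one molecule passes through the saddle point; all at B3LYP-D3(BJ)/def2-SVP in the gas phase, the geometries and harmonic frequencies too. The energy that vibrations keep at absolute zero, the zero-point energy, differs between starting point and saddle point: that difference is added to the electronic barrier. This step's barrier: 96.4 kcal/mol in electronic energy, 92.9 kcal/mol with zero-point energy; the correction is -3.5 kcal/mol. 52 steps counted for the class: a median correction of -3.4 kcal/mol, four in five between -3.9 kcal/mol and -2.8 kcal/mol; this step's correction lies inside that range. With 3.4 kcal/mol taken off, the electronic barrier met the barrier with zero-point energy within 0.6 kcal/mol in at least four of five counted steps; the same serves for a further step of the class. Here: 96.4 kcal/mol less 3.4 kcal/mol leaves 93.0 kcal/mol, against 92.9 kcal/mol computed: 0.1 kcal/mol apart, inside the margin.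

How often such an estimate holds was counted on some computed cases of the class; for further cases it may hold less often.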